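Question: when the ring compound `C[C@@H:9]1[CH:5]=[C:1](F)[CH2:8][C:7](=O)[O:2]1` splits into `C=C(F)/C=C\C` and carbon dioxide, how high is the barrier, how long are the two breaking bonds at the transition state, and where on the path does that transition state stand?

The forecaster could see the structures, the bonds that change, the level and the medium; it could see no number of the calculation. The ring as drawn has six atoms. Going round it, one meets O2, C7, C8, C1, C5 and C9. C7 carries the carbonyl oxygen, C1 carries the fluorine, C9 carries the methyl group, and C5 and C1 share the ring double bond. C8-C7 and C9-O2 break. C8-C1, C5-C9 and O2-C7 each rise to a double bond, and C1-C5 drops to a single bond.

As drawn, from left to right, this step is a retro-hetero-Diels-Alder loss of carbon dioxide from a 3,6-dihydro-2-pyranone to a diene.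

The forecaster reasoned that breaking C9-O2 would free an oxygen bound for the very stable carbon dioxide. It expected the methyl group on C9 to stabilise positive charge building there as that bond lengthened. C8 would become a terminal alkene carbon next to the fluorine-bearing C1, and fluorine should offer little stabilisation there. From these structures one would expect the carbon-oxygen bond to be the more advanced of the two at the transition state. The forecaster argued that two single bonds must be unravelled before the strong bonds of carbon dioxide repay the cost. The forecaster expected a mildly uphill reaction energy, and the transition state should then sit roughly midway along the path. Both bonds should be stretched well beyond the reactant and should still be far from broken. It concluded with one figure for the barrier, one length for each breaking bond and a central position.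

The energies come first. Unless something else is named, an energy here is an electronic energy at ωB97M-V/def2-TZVP on geometries from B3LYP-D3(BJ)/def2-SVP in the gas phase, and a barrier is counted from the reactant at its lowest located minimum. The barrier in electronic energy above the reactant at its lowest located minimum in the gas phase, always with the saddle point and the minima on both sides as optimised at B3LYP-D3(BJ)/def2-SVP, comes to 39.5 kcal/mol at B3LYP-D3(BJ)/def2-SVP, 39.7 kcal/mol at B3LYP/6-31G(d), 48.3 kcal/mol at M06-2X/6-31G(d), 42.8 kcal/mol at PBE0-D3(BJ)/def2-TZVP and 45.6 kcal/mol at ωB97M-V/def2-TZVP. The blind forecast of 45.0 kcal/mol for the barrier in electronic energy above the reactant at its lowest located minimum at ωB97M-V/def2-TZVP//B3LYP-D3(BJ)/def2-SVP in the gas phase was 0.6 kcal/mol too low, which counts as a hit.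

The medium is the next question. In the calculation, going from the gas phase to a conductor-like polarizable continuum model of toluene at B3LYP-D3(BJ)/def2-SVP, in electronic energy, lowers the barrier, counted from the reactant at its lowest located minimum, by 1.6 kcal/mol. In the same comparison, going from the gas phase to a conductor-like polarizable continuum model of acetonitrile at B3LYP-D3(BJ)/def2-SVP, in electronic energy, lowers the barrier, counted from the reactant at its lowest located minimum, by 3.2 kcal/mol.

Now the geometry of the saddle point, which has a single imaginary frequency of 495i cm-1. The path runs in one stage.

The carbon-carbon bond that breaks comes next. The optimised structures have C8-C7 measuring 1.52 Å at the reactant end of the path, then C8-C7 measuring 1.76 Å at the transition state. The forecast of 2.12 Å for C8-C7 was 0.36 Å too long.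

The carbon-oxygen bond that breaks is the other length to settle. Here the calculation has C9-O2 measuring 1.44 Å at the reactant end of the path, then C9-O2 measuring 2.24 Å at the transition state. The forecast of 2.30 Å for C9-O2 was 0.06 Å too long, which counts as a hit.

What remains is the position of the transition state on the path. The charges are IAO charges and the bond orders are of Wiberg's kind, in the IAO basis, at B3LYP-D3(BJ)/def2-SVP. The ring oxygen carries -0.33 e on O2 at the reactant end of the path, then -0.47 e on O2 at the transition state. The carbonyl carbon carries 0.52 e on C7 at the reactant end of the path, then 0.53 e on C7 at the transition state.

The saddle point has a C8-C7 bond order of 0.63 and a C9-O2 bond order of 0.23. The remaining ring bonds carry a C8-C1 bond order of 1.25, a C5-C9 bond order of 1.47 and a C1-C5 bond order of 1.38. The bond that ends up in carbon dioxide has an O2-C7 bond order of 1.52.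

The same scheme measures how far each breaking bond has come. C8-C7 has made 35% of its change in bond order, and C9-O2 has made 74% of its change in bond order. C9-O2 is further along than C8-C7 at the transition state, and the pair stands at a synchronicity of 0.63 at the transition state. The two breaking bonds have made 54% of their change in bond order on average at the transition state. The blind forecast that the transition state would be central holds: the transition state is central.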